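`C[C@@:6]12[C@H]([N+](=O)[O-])[C@@H](C(F)(F)F)[C@@H:1]([CH:5]=[N:2]1)[N:9]=[N:4]2`

The bonds that have to break are C6-N4 and N9-C1, and the reaction as drawn is `C[C@@:6]12[C@H]([N+](=O)[O-])[C@@H](C(F)(F)F)[C@@H:1]([CH:5]=[N:2]1)[N:9]=[N:4]2>>C[C:6]1=[N:2][CH:5]=[CH:1][C@H](C(F)(F)F)[C@H]1[N+](=O)[O-].[N:9]#[N:4]`. The step drawn here, read from left to right, is a retro-Diels-Alder loss of dinitrogen from the bridged adduct of an azine and an alkene or allene. The reactant is a bicycle whose bridgehead carbons, C6 and C1, are joined by three bridges of two atoms each. One bridge is a nitrogen-nitrogen double bond, with N4 bonded to C6 and N9 bonded to C1. The second is a carbon-nitrogen double bond, with N2 bonded to C6 and C5, which carries a hydrogen, bonded to C1. The third is a pair of saturated carbons: the one on C6 bears the nitro group, the one on C1 the trifluoromethyl group. C6 also bears a methyl group, and C1 a hydrogen. The step joins no pair of atoms that is unbonded in the reactant; each remaining change is one of bond order. N4 and N9 leave as dinitrogen, and N4-N9 rises to a triple bond. In the same step C6-N2 rises to a double bond, C5-N2 drops to a single bond and C1-C5 rises to a double bond. The product is a monocyclic six-membered ring of these four atoms and the two saturated carbons, in which C6 is an imine carbon bearing the methyl group, and C1 and C5 are alkene carbons bearing one hydrogen each. Measured from the reactant at its lowest located minimum, the two barriers share one level, B3LYP-D3(BJ)/def2-SVP in the gas phase, which also gave geometries and harmonic frequencies; in this class one molecule passes through the saddle point. The zero-point energy is the vibrational energy left at absolute zero; the saddle point's share less the starting point's is added to the electronic barrier. With zero-point energy the barrier of this step reads 4.3 kcal/mol, in electronic energy 6.0 kcal/mol: they differ by the correction, -1.7 kcal/mol. The median of the corrections over 562 counted steps of this class is -1.9 kcal/mol; between -2.0 kcal/mol and -1.7 kcal/mol lie four of five; the step told here lies at the upper end of that range. For a further step of the class: its electronic barrier less 1.9 kcal/mol, margin 0.2 kcal/mol: enough in at least four of five counted steps. For this step the median correction gives 4.1 kcal/mol, the computed barrier 4.3 kcal/mol: a gap of 0.2 kcal/mol, inside the margin.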